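The ketone `N#Cc1ccc([C:1](=[O:3])C(F)F)cc1` carries a difluoromethyl group and a para-cyanophenyl ring on its carbonyl carbon C1, and the alcohol `C[CH2:9][OH:4]` carries a methyl group on C9, right next to the hydroxyl oxygen O4. Drawn in full, the step is `C[CH2:9][OH:4].N#Cc1ccc([C:1](C(F)F)=[O:3])cc1>>C[CH:9]=[O:4].N#Cc1ccc([C@H:1](C(F)F)[OH:3])cc1`. The step drawn here, read from left to right, is an uncatalysed transfer of two hydrogens from an alcohol to a carbonyl group. H9 moves from C9 to C1, and H4 moves from O4 to O3. The H9-C9 and O4-H4 bonds break, and the H9-C1 and H4-O3 bonds form. C1-O3 drops to a single bond and C9-O4 gains double-bond character.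

A chemist looking only at these drawings has two things to estimate: the height of the climb and the balance of the step. The forecaster reasoned that H9 would have to cross between two carbons while the carbonyl double bond was being broken. It reasoned that such an uncatalysed transfer would be costly. The difluoromethyl group and the para-cyanophenyl ring were expected to pull electron density from C1 and trim that cost. The forecaster reasoned that a transfer from a primary alcohol to a simple ketone would normally be slightly uphill. It concluded that the same two groups would destabilise the ketone and tip this reaction downhill.

How high is the climb? Unless something else is named, an energy here is an electronic energy at ωB97M-V/def2-TZVP on geometries from B3LYP-D3(BJ)/def2-SVP in the gas phase and a barrier is counted from the separated molecules. The calculation finds a 26.3 kcal/mol barrier in electronic energy above the separated molecules at ωB97M-V/def2-TZVP//B3LYP-D3(BJ)/def2-SVP in the gas phase. The blind forecast of 37.0 kcal/mol for the barrier in electronic energy above the separated molecules at ωB97M-V/def2-TZVP//B3LYP-D3(BJ)/def2-SVP in the gas phase was 10.7 kcal/mol too high.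

Now the level of theory. One set of structures, the saddle point and the minima on both sides as optimised at B3LYP-D3(BJ)/def2-SVP, gives a barrier in electronic energy above the separated molecules in the gas phase of 17.3 kcal/mol at B3LYP-D3(BJ)/def2-SVP, 25.3 kcal/mol at M06-2X/6-311+G(d,p), 19.6 kcal/mol at PBE0-D3(BJ)/def2-TZVP, 25.5 kcal/mol at ωB97X-D/def2-TZVP and 26.3 kcal/mol at ωB97M-V/def2-TZVP. Take the shifts one at a time. First, set against B3LYP-D3(BJ)/def2-SVP, PBE0-D3(BJ)/def2-TZVP//B3LYP-D3(BJ)/def2-SVP raises the barrier, counted from the separated molecules, by 2.3 kcal/mol; both barriers are in electronic energy in the gas phase. Second, set against B3LYP-D3(BJ)/def2-SVP, M06-2X/6-311+G(d,p)//B3LYP-D3(BJ)/def2-SVP raises the barrier, counted from the separated molecules, by 8.0 kcal/mol; both barriers are in electronic energy in the gas phase. Third, set against B3LYP-D3(BJ)/def2-SVP, ωB97X-D/def2-TZVP//B3LYP-D3(BJ)/def2-SVP raises the barrier, counted from the separated molecules, by 8.2 kcal/mol; both barriers are in electronic energy in the gas phase.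

Where the step leads is the last question. The path shows a reaction energy that comes to -3.6 kcal/mol in electronic energy between the minima at the two ends of the path at B3LYP-D3(BJ)/def2-SVP in the gas phase. The step has a reaction energy that comes to -6.7 kcal/mol in electronic energy between the minima at the two ends of the path at ωB97M-V/def2-TZVP//B3LYP-D3(BJ)/def2-SVP in the gas phase. The reaction has a reaction energy that comes to -4.1 kcal/mol in electronic energy between the separate, relaxed molecules of the two sides at ωB97M-V/def2-TZVP//B3LYP-D3(BJ)/def2-SVP in the gas phase. The blind forecast of -4.0 kcal/mol for the reaction energy in electronic energy between the separate, relaxed molecules of the two sides at ωB97M-V/def2-TZVP//B3LYP-D3(BJ)/def2-SVP in the gas phase was 0.1 kcal/mol too high, which counts as a hit.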